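How high is the barrier of the step `C/[CH:2]=[N+:5](/C)[O-:9].C/[CH:7]=[CH:4]\C1OCCO1>>C[C@@H:2]1[N:5](C)[O:9][C@H:7](C)[C@@H:4]1C1OCCO1`, and how does the quoted number change with level of theory and medium?

C2 carries a methyl group and a hydrogen and is double-bonded to N5, which carries a second methyl group and O9. N5 bears the formal positive charge and O9 the negative one. In the alkene, C7 carries a methyl group and C4 a dioxolane ring, and the two groups stand cis across the C4-C7 double bond. Two bonds form, C2-C4 and O9-C7, and a ring of five atoms closes through C2, C4, C7, O9 and N5. C2-N5 drops to a single bond, and C4-C7 drops to a single bond. As drawn, from left to right, this step is a 1,3-dipolar cycloaddition of a nitrone to an alkene. The transition state considered is exo.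

The forecaster reasoned that neither partner was strongly activated, so orbital matching would be poor. The forecaster argued that the acetal group was only weakly withdrawing and the methyl groups mildly donating. An internal alkene should also need a higher barrier than a terminal one, since both termini carry substituents. A cis alkene would add a further cost as its carbons pyramidalised. For the reaction energy, the forecaster reasoned that turning two pi bonds into two sigma bonds and forming a five-membered ring would release energy. The forecaster expected the retained weak nitrogen-oxygen bond and the lost alkene substitution to trim that gain. It reasoned that dispersion in the compact product would partly compensate.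

What follows is electronic energy at ωB97M-V/def2-TZVP on geometries from B3LYP-D3(BJ)/def2-SVP in the gas phase, with each barrier counted from the separated molecules, wherever nothing else is named. The calculation gives a barrier of 12.2 kcal/mol at ωB97M-V/def2-TZVP//B3LYP-D3(BJ)/def2-SVP in the gas phase, in electronic energy, above the separated molecules. The blind forecast of 18.0 kcal/mol for the barrier in electronic energy above the separated molecules at ωB97M-V/def2-TZVP//B3LYP-D3(BJ)/def2-SVP in the gas phase proved 5.8 kcal/mol too high.

Level of theory comes next, and with the saddle point and the minima on both sides kept as optimised at B3LYP-D3(BJ)/def2-SVP, the barrier in electronic energy above the separated molecules in the gas phase comes to 6.4 kcal/mol at B3LYP-D3(BJ)/def2-SVP, 10.6 kcal/mol at M06-2X/6-311+G(d,p), 7.6 kcal/mol at M06-2X/6-31G(d), 5.6 kcal/mol at PBE0-D3(BJ)/def2-SVP and 12.2 kcal/mol at ωB97M-V/def2-TZVP. Taking the shifts in turn, set against B3LYP-D3(BJ)/def2-SVP, M06-2X/6-311+G(d,p)//B3LYP-D3(BJ)/def2-SVP raises the barrier, counted from the separated molecules, by 4.2 kcal/mol; both barriers are in electronic energy in the gas phase. With the other pairing of that functional, set against B3LYP-D3(BJ)/def2-SVP, M06-2X/6-31G(d)//B3LYP-D3(BJ)/def2-SVP raises the barrier, counted from the separated molecules, by 1.2 kcal/mol; both barriers are in electronic energy in the gas phase. The remaining comparison is this one: set against B3LYP-D3(BJ)/def2-SVP, PBE0-D3(BJ)/def2-SVP//B3LYP-D3(BJ)/def2-SVP moves the barrier, counted from the separated molecules, by 0.8 kcal/mol: the two values count as about the same; both barriers are in electronic energy in the gas phase.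

The medium comes last: going from the gas phase to a conductor-like polarizable continuum model of acetonitrile at B3LYP-D3(BJ)/def2-SVP, in electronic energy, raises the barrier, counted from the separated molecules, by 4.2 kcal/mol, and going from the gas phase to the SMD (solvation model based on density) continuum model of acetonitrile at B3LYP-D3(BJ)/def2-SVP, in electronic energy, raises the barrier, counted from the separated molecules, by 4.2 kcal/mol. For the second solvent, going from the gas phase to a conductor-like polarizable continuum model of toluene at B3LYP-D3(BJ)/def2-SVP, in electronic energy, raises the barrier, counted from the separated molecules, by 2.2 kcal/mol, and going from the gas phase to the SMD (solvation model based on density) continuum model of toluene at B3LYP-D3(BJ)/def2-SVP, in electronic energy, raises the barrier, counted from the separated molecules, by 3.0 kcal/mol.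

The step leads to `C[C@H]1ON(C)[C@@H](C)[C@H]1C1OCCO1`. The path has a -26.4 kcal/mol reaction energy at ωB97M-V/def2-TZVP//B3LYP-D3(BJ)/def2-SVP in the gas phase, in electronic energy, between the minima at the two ends of the path. It also has a -20.0 kcal/mol reaction energy at B3LYP-D3(BJ)/def2-SVP in the gas phase, in electronic energy, between the minima at the two ends of the path. The step shows a -34.5 kcal/mol reaction energy at ωB97M-V/def2-TZVP//B3LYP-D3(BJ)/def2-SVP in the gas phase, in electronic energy, between the separate, relaxed molecules of the two sides. The blind forecast of -24.0 kcal/mol for the reaction energy in electronic energy between the separate, relaxed molecules of the two sides at ωB97M-V/def2-TZVP//B3LYP-D3(BJ)/def2-SVP in the gas phase proved 10.5 kcal/mol too high.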